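`CC(C)C1([S@@H+:9][SiH2-:4])CC1>>CC(C)C1([S:9][SiH3:4])CC1`

`CC(C)(C)C1([S@@H+:9][SiH2-:4])CC1>>CC(C)(C)C1([S:9][SiH3:4])CC1`

Each of the two reactions drawn here, read from left to right, is a shift of a hydrogen from sulfur to silicon in the Lewis adduct of a silylene with a single thiol molecule, the second half of the insertion into the S-H bond, computed in the gas phase.

The single change between the two structures is one methyl group: the central carbon of the alkyl substituent bears a hydrogen in the isopropyl member and a methyl group in the tert-butyl member. In both members this substituent stands on a carbon of a cyclopropane ring, the ring carbon that also bears S9. Each reactant has a positively charged S9 bonded to that ring carbon, to H9 and to a negatively charged Si4, which carries two hydrogens. In both members the Si4-H9 bond forms and the S9-H9 bond breaks. The changed group sits one carbon away from S9, on no atom that gains or loses a bond. The products are neutral silyl sulfides: S9 is bonded to the ring carbon and to Si4, and Si4 bears three hydrogens, the former H9 among them. The formal charges are gone, and the ring and the alkyl substituent are drawn unchanged.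

No structure is optimised anew for the other kind of energy: geometries and harmonic frequencies are those of B3LYP-D3(BJ)/def2-SVP; a barrier means, for both members, the height above the reactant at its lowest located minimum; all barriers here come from one level, B3LYP-D3(BJ)/def2-SVP, in the gas phase; a gap is called only where it is larger than 1.0 kcal/mol; the zero-point-corrected energy is the electronic energy plus the zero-point energy of the harmonic vibrations.

The barriers in electronic energy are 15.8 kcal/mol for the isopropyl member and 17.5 kcal/mol for the tert-butyl member; the gap is 1.7 kcal/mol, and the lower barrier is the isopropyl member's.

The isopropyl member comes to a barrier of 13.9 kcal/mol in the zero-point-corrected energy, the tert-butyl member to one of 15.2 kcal/mol; between the two lies a gap of 1.3 kcal/mol, the isopropyl member being the lower.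

The barriers move by -1.9 kcal/mol for the isopropyl member and by -2.3 kcal/mol for the tert-butyl member between electronic energy and the zero-point-corrected energy; taken as the tert-butyl member's barrier less the isopropyl member's, the gap is +1.7 kcal/mol in electronic energy and +1.3 kcal/mol in the zero-point-corrected energy, a move of 0.4 kcal/mol.

For the 123 pairs counted in this class, which 117 reactions make up, a gap moves by 0.1 kcal/mol in the median where a barrier moves by 2.3 kcal/mol (sizes alone), and by 0.2 kcal/mol or less in eight pairs of ten; of the 50 pairs with a called gap in electronic energy the order is the same in the zero-point-corrected energy for 49, the other way round for none and too close to call for 1; the class's count takes in this pair too.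

If a further pair of this class is in question, carry the gap over from electronic energy to the zero-point-corrected energy unchanged and allow 0.2 kcal/mol, which covers eight cases of ten; the barriers themselves move at least twice as far: 2.3 kcal/mol in the median against 0.1 kcal/mol; these numbers are on the change of the kind of energy alone, not on how true the harmonic treatment is.

With 0.4 kcal/mol, the move of this pair's gap lies beyond the allowance of 0.2 kcal/mol; and the order stands: the lower barrier is the isopropyl member's in electronic energy and in the zero-point-corrected energy.

How often such an estimate holds was counted on some computed cases of the class; for further cases it may hold less often.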